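Which bonds change, and between which atoms, in the ring of six reacting atoms at the saddle point of `CS[C:1](=[S:3])[O:4][C@@H:7](C)[CH3:8]>>CS[C:1]([SH:3])=[O:4].C[CH:7]=[CH2:8]`?

The step drawn here, read from left to right, is a Chugaev elimination.

At the saddle point that ring runs through H8, C8, C7, O4, C1 and S3 and back to H8, and each of its six links is a bond that changes. The reactant `CS[C:1](=[S:3])[O:4][CH:7](C)[CH3:8]` is a single molecule. Its carbon C1 bears three groups: S3 by a double bond, O4 by a single bond, and a methylthio group, which stands outside the ring of reacting atoms. O4 is joined by single bonds to C1 and to C7. C7 is a secondary carbon: it bears one hydrogen, one methyl group outside the ring, and C8. C8 is the other methyl carbon on C7, and H8 is one of its three hydrogens; the remaining two stay on C8. The two methyl groups on C7 are drawn alike, and the labels mark C8 as the one that gives up a hydrogen.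

Two bonds break: H8-C8 and C7-O4. One bond forms: H8-S3. Three bonds change their order as drawn: C8-C7 rises to a double bond, O4-C1 rises to a double bond, and C1-S3 drops to a single bond. No atom carries a formal charge on either side of the arrow.

The one reactant molecule gives two product molecules. In `CS[C:1](=[O:4])[SH:3]`, S3 now bears the former H8 and a single bond to C1, while C1 bears O4 as a carbonyl oxygen and keeps the methylthio group. In propene, `[CH2:8]=[CH:7]C`, the new double bond joins C7, with its hydrogen and methyl group, to C8, with two hydrogens.

B3LYP-D3(BJ)/def2-SVP for energies, geometries and harmonic frequencies alike, an ideal gas at 298.15 K and 1 atm; in this class one molecule passes through the saddle point, and barriers count from the reactant at its lowest located minimum. The Gibbs free energy of activation is the electronic barrier plus the changes in zero-point energy and thermal enthalpy, plus the entropy term, which is minus the temperature times the change in entropy. 36.5 kcal/mol in electronic energy, 31.4 kcal/mol in free energy: a correction of -5.1 kcal/mol. By itself the entropy term is -0.7 kcal/mol: on one molecule's way to the saddle point, translation and nearly all rotation stay as they were. 109 reactions of the class are counted: their median correction is -4.8 kcal/mol, and four of five run from -5.9 kcal/mol to -3.2 kcal/mol; here it lies inside that range. A margin of 1.6 kcal/mol around the electronic barrier less 4.8 kcal/mol took in at least four in five of these reactions: keep it for a further reaction. Here: 31.7 kcal/mol with the median correction, 31.4 kcal/mol by the calculation: 0.3 kcal/mol apart, inside the margin.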